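Look first at what sits on the reacting atoms of `CN(C)[C:7]([O:6][C@@H:3](C#N)[CH:1]=[CH2:5])=[CH2:8]`. C7 carries a dimethylamino group and the methylene end C8, and it is tied through O6 to C3. C3 bears a cyano group and the vinyl unit made of C1 and C5. What must happen to reach `CN(C)[C:7](=[O:6])[CH2:8][CH2:5]/[CH:1]=[CH:3]/C#N`? C8-C5 forms and O6-C3 breaks. C7-O6 rises to a double bond and C3-C1 rises to a double bond. C8-C7 drops to a single bond and C1-C5 drops to a single bond. The reacting atoms form a ring of six atoms at the transition state, a chair.

What would you say from the structures alone? The forecaster reasoned that the lone pair of the dimethylamino group should ease the climb. It thought that the cyano group on C3 would offset a part of that help, and that the same group could steady radical-like character at C3. For the reaction energy the forecaster argued that a new amide carbonyl, a stronger new sigma bond and an alkene conjugated with the cyano group should make the step strongly downhill.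

Now you need a convention: unless something else is named, an energy here is an electronic energy at ωB97M-V/def2-TZVP on geometries from B3LYP-D3(BJ)/def2-SVP in the gas phase, and a barrier is counted from the reactant at its lowest located minimum. How high is the climb? For this saddle point the calculation finds a barrier in electronic energy above the reactant at its lowest located minimum at ωB97M-V/def2-TZVP//B3LYP-D3(BJ)/def2-SVP in the gas phase that comes to 22.3 kcal/mol. On the height, the blind forecast of 24.0 kcal/mol for the barrier in electronic energy above the reactant at its lowest located minimum at ωB97M-V/def2-TZVP//B3LYP-D3(BJ)/def2-SVP in the gas phase came out 1.7 kcal/mol too high, which counts as a hit. As to the energy of the whole step: the blind forecast of -26.0 kcal/mol for the reaction energy in electronic energy between the separate, relaxed molecules of the two sides at ωB97M-V/def2-TZVP//B3LYP-D3(BJ)/def2-SVP in the gas phase came out 14.1 kcal/mol too high.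

Is that the only way to quote the barrier? Go through the kinds of energy. With the vibrations in, going from electronic energy to electronic energy with zero-point energy at B3LYP-D3(BJ)/def2-SVP in the gas phase moves the barrier, counted from the reactant at its lowest located minimum, by 0.9 kcal/mol, which counts as about the same. Next, going from electronic energy to enthalpy at B3LYP-D3(BJ)/def2-SVP in the gas phase lowers the barrier, counted from the reactant at its lowest located minimum, by 1.4 kcal/mol. The free energy of activation is the free energy of the transition state counted from that of the starting point, with thermal and entropic terms included. Quoted that way, you get a barrier in free energy (harmonic, 1 M) above the reactant at its lowest located minimum at ωB97M-V/def2-TZVP//B3LYP-D3(BJ)/def2-SVP in the gas phase that comes to 22.7 kcal/mol. Treat the low modes another way and you have a barrier in free energy (low modes after Grimme, 1 M) above the reactant at its lowest located minimum at ωB97M-V/def2-TZVP//B3LYP-D3(BJ)/def2-SVP in the gas phase that comes to 22.1 kcal/mol. And from where do you count? Another starting point yields a barrier in electronic energy above the minimum at the reactant end of the path at ωB97M-V/def2-TZVP//B3LYP-D3(BJ)/def2-SVP in the gas phase that comes to 21.6 kcal/mol.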